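`CC(=O)/[CH:3]=[CH:6]/[CH2:9][SiH:2](C)C>>CC(=O)[C@@H:3]([CH:6]=[CH2:9])[SiH:2](C)C`

`CC(C)(C)/[CH:3]=[CH:6]/[CH2:9][SiH:2](C)C>>CC(C)(C)[C@H:3]([SiH:2](C)C)[CH:6]=[CH2:9]`

The two reactions drawn here belong to one class: read from left to right, each is a 1,3-silyl shift of an allylsilane.

The single change between the two structures is the group on C3: the acetyl member carries an acetyl group there, the tert-butyl member a tert-butyl group. The rest of the drawing is common to both. Each reactant is an open-chain alkene with a double bond between C3 and C6. C6 is joined to the methylene carbon C9, and C9 is bonded to Si2, a silicon atom that bears one hydrogen and two methyl groups. In the acetyl member, the carbonyl carbon is attached directly to the alkene carbon C3, which makes this reactant an unsaturated ketone. In both reactions, silicon passes from one end of the three-carbon chain to the other: Si2-C9 breaks and Si2-C3 forms. In the same step, C6-C3 drops to a single bond and C9-C6 rises to a double bond. The varied group thus stands directly on an atom that gains a bond, the new bond to silicon. In each product, C3 carries a hydrogen, the dimethylsilyl group, the varied group and a vinyl group ending in C9. Both products are again allylsilanes, and the acetyl member's product is also a ketone.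

The barriers are told at B3LYP-D3(BJ)/def2-SVP, in the gas phase, all of them; which barrier is the lower is said only for gaps over 1.0 kcal/mol; both members' barriers are counted from the reactant at its lowest located minimum; one set of geometries, from B3LYP-D3(BJ)/def2-SVP, serves both kinds of energy, and the harmonic frequencies come from there too; 298.15 K and 1 atm, ideal gas, are the conditions of the free energies. In electronic energy, the acetyl member has a barrier of 42.9 kcal/mol and the tert-butyl member one of 52.1 kcal/mol; between the two lies a gap of 9.2 kcal/mol, the acetyl member being the lower. In free energy the calculation gives 43.0 kcal/mol for the acetyl member and 52.7 kcal/mol for the tert-butyl member; the gap is 9.7 kcal/mol, and the lower barrier is the acetyl member's. The change from electronic energy to free energy moves the acetyl member's barrier by +0.1 kcal/mol and the tert-butyl member's by +0.6 kcal/mol: the gap (the tert-butyl member's barrier less the acetyl member's) goes from +9.2 kcal/mol to +9.7 kcal/mol and so moves by 0.5 kcal/mol. Among 245 counted pairs that 186 reactions of the class form, the sizes of the moves have these medians: 0.4 kcal/mol for a barrier, 0.3 kcal/mol for a gap; for eight of ten gaps the move is 0.6 kcal/mol or less; among the 158 pairs with a called gap in electronic energy the order is the same in free energy for 145, the other way round for none and too close to call for 13; this pair is among those counted. Turning to a further pair of the class, the gap in electronic energy carries over to free energy as it is, within 0.6 kcal/mol in eight cases of ten; the barriers themselves move somewhat further: 0.4 kcal/mol in the median against 0.3 kcal/mol, less than twice as far; what is counted is how the change of the kind of energy carries through a pair, not the error of the harmonic treatment. Worked on this pair: a move of 0.5 kcal/mol, within the 0.6 kcal/mol that eight of ten keep; the pair's order holds: the acetyl member has the lower barrier in electronic energy and in free energy.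

How often such an estimate holds was counted on some computed cases of the class; for further cases it may hold less often.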